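Reading this the way I read any scheme, I start with what hangs on the reacting atoms in `CC(=O)/[CH:2]=[N+:1](/C)[O-:4].FC(F)(F)[CH:8]=[CH2:5]>>CC(=O)[C@@H:2]1[N:1](C)[O:4][CH2:5][C@@H:8]1C(F)(F)F`. In the left-hand molecule, C2 carries one hydrogen and an acetyl group, so a ketone carbonyl sits right next to that carbon. C2 is double-bonded to N1, and N1 also carries a methyl group and O4. Formally, N1 has the plus charge and O4 the minus charge. In the right-hand molecule, C8 carries one hydrogen and a trifluoromethyl group, while C5 is the methylene end of the double bond. The alkene therefore has one substituent, and it stands on C8.

As drawn, from left to right, this step is a 1,3-dipolar cycloaddition of a nitrone to an alkene.

Going from the left side of the arrow to the right side takes two new bonds. C2-C8 forms, joining the carbon with the acetyl group to the carbon with the trifluoromethyl group. O4-C5 forms, joining the oxygen to the methylene end. C2-N1 drops to a single bond, and C8-C5 drops to a single bond. N1-O4 is drawn as a single bond on both sides of the arrow. Nothing is drawn as breaking, so every atom of both molecules ends up in the one product, and the formal charges on N1 and O4 are gone from the drawing.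

The product is a saturated five-membered ring that runs C2, N1, O4, C5, C8 and back to C2. N1 keeps its methyl group, C2 keeps its acetyl group and C8 keeps its trifluoromethyl group, so the acetyl and trifluoromethyl groups end up on neighbouring ring carbons. C5 is now the ring methylene, bonded to O4 and C8. The product is drawn with a defined configuration at C2 and at C8. At the saddle point of this step, the reacting atoms form a ring of five atoms, and the arrangement is exo, with the acetyl carbonyl group s-trans to the C2-N1 double bond.

At B3LYP-D3(BJ)/def2-SVP in the gas phase: electronic energies, counted from the complex of the two partners; a bond's progress is the share made of its change in Wiberg bond order between the path's two ends. The step has a barrier of 16.7 kcal/mol and a reaction energy of -18.2 kcal/mol. The saddle point in numbers: C2-C8 2.24 Å (bond order 0.36) and O4-C5 2.00 Å (bond order 0.41). On the mean the two forming bonds have come 40% of their way at the saddle point; the 415 steps of its class computed alike show a median of 39%, eight of ten between 30% and 42%: this step lies inside that span. Cut in two at their median reaction energy, -20.9 kcal/mol, these steps part so: the more downhill half has its saddle points at a median of 37%, the other half at 41%: in this class the bonds have come less far at the saddle points of the more downhill steps; this step is of the less downhill half. Three classes, computed alike and ordered by their median reaction energies, each with that median and, behind it, the median of how far the bonds have come at its saddle points: 273 steps of the kind a 1,3-dipolar cycloaddition of a nitrile imine to an alkene: -56.0 kcal/mol, 23%; this step's own class, 415 steps: -20.9 kcal/mol, 39%; 143 steps of the kind a [2+2] cycloreversion of a beta-lactone to a ketene and a carbonyl compound: +25.4 kcal/mol, 62%. A next step of this step's class has 9 points to allow for around the class's median: eight of ten or more of its steps keep within that; less far the more downhill that next step is.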